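What could the forecaster see? The drawn structures, the list of bonds that change, and the question. No energy, no length, no bond order. I put myself in that seat before I look at any result.

The reactant is `CC[C:2](O)([O:9][CH3:7])[O:5]C`. C2 carries an ethyl group, a hydroxyl group and two methoxy groups. One methoxy oxygen is O9, and it bears the methyl carbon C7. The other methoxy oxygen is O5. The products are `C[O:5][CH3:7]` and `CC[C:2](O)=[O:9]`. I compare the drawings. C7-O5 forms. O9-C7 breaks. C2-O5 breaks. C2-O9 rises to a double bond. The reacting atoms C2, O9, C7 and O5 make a ring of four atoms.

Now the forecaster's reasoning, step by step. The forecaster reasoned that the small ring would force the methyl group to be handed over from the front side. It expected an angle at C7 unlike the linear arrangement that substitution at carbon prefers. Such a methyl transfer should be costly with no acid and no medium to help. The forecaster argued that the hydroxyl group and O9 could stabilise positive charge on C2. It therefore expected C2-O5 to be strongly stretched at the transition state, with a methoxide-like O5 pulling on the methyl group. That stabilisation should take something off the cost, the forecaster thought, but charge separation and the geometry at C7 would keep the barrier high. For O9-C7 it expected a clear lengthening, though less than for C2-O5. The forecaster judged that one bond nearly gone and a methyl transfer in its middle would place the transition state as central.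

I commit to that picture and turn to the calculation.

The saddle point and the energies are the RGD1 data set's: electronic energies at B3LYP-D3/TZVP in the gas phase, each side as the set optimised it, each molecule on its own. The set assigned the saddle point to this reaction with a trained classifier and reports no path followed from it at a DFT level. Bond orders (Wiberg, IAO basis) and IAO charges are ours, at B3LYP-D3(BJ)/def2-SVP on the set's geometries.

I take the methyl carbon at once. The optimised saddle point has O9-C7 measuring 2.09 Å at the transition state. On this bond, the forecast of 1.85 Å for O9-C7 is 0.24 Å shorter than the calculated value. The new contact on the other side of the methyl group shows C7-O5 measuring 1.99 Å. I set the two side by side: O9-C7 at the transition state, 2.09 Å, is longer than C7-O5, 1.99 Å.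

Next the bond from C2 to the departing oxygen. The geometry shows C2-O5 measuring 1.57 Å at the transition state. The forecast of 2.30 Å for C2-O5 is 0.73 Å longer than the calculated value. I note the contrast within the ring: C2-O5 at the transition state, 1.57 Å, is shorter than O9-C7, 2.09 Å.

Lengths are one measure. Bond orders are the other. The methyl carbon sits between a bond order of 0.42 for O9-C7 at the transition state and a bond order of 0.43 for C7-O5. At C2 I find a bond order of 0.69 for C2-O5 and a bond order of 1.24 for C2-O9. The two breaking bonds compared: the bond order of O9-C7 at the transition state, 0.42, is smaller than that of C2-O5, 0.69.

How far has each bond come? For the methyl transfer, O9-C7 has made 57% of its change in bond order at the transition state, and C7-O5 has made 43% of its change in bond order. For the bond at C2, C2-O5 has made 26% of its change in bond order. At the transition state, O9-C7 is further along than C2-O5. Over all of them, the three forming and breaking bonds have made 42% of their change in bond order on average at the transition state. As to where the saddle point stands, the blind forecast that the transition state would be central holds: this is a central transition state.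

The energies remain. The two sides differ by a reaction energy of -5.7 kcal/mol. For the back reaction there is a reverse barrier above the separate products that comes to 72.4 kcal/mol. In the forward direction the calculation finds a 66.7 kcal/mol barrier above the reactant. On that height, the blind forecast of 68.0 kcal/mol for the barrier lies 1.3 kcal/mol over the calculated value and counts as a hit.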